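In this case the forecaster could see the structures, the bonds that change, the level of theory and the medium; it could see no number of the calculation. The step as drawn is `FC(F)[CH2:4][OH:9].C[C:1](C)=[N:8]c1c(F)c(F)c(F)c(F)c1F>>FC(F)[CH:4]=[O:9].C[CH:1](C)[NH:8]c1c(F)c(F)c(F)c(F)c1F`. As drawn, from left to right, this step is an uncatalysed transfer of two hydrogens from an alcohol to an imine. Partner A is `[OH:9][CH2:4]C(F)F`, which bears O9, C4, H4 and H9, and partner B is `C[C:1](C)=[N:8]c1c(F)c(F)c(F)c(F)c1F`, which bears C1 and N8.

On the left side, C4 carries a difluoromethyl group, H4 and O9, and O9 carries H9. In the imine, C1 carries two methyl groups and a double bond to N8, and N8 carries a pentafluorophenyl ring. On the right side the former H4 stands on C1 and the former H9 stands on N8. Two bonds form, H4-C1 and H9-N8, and two break, H4-C4 and O9-H9. The drawing also shows that C4-O9 rises to a double bond and C1-N8 drops to a single bond.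

The forecaster pictured H4 moving to C1 as a hydride and H9 moving to N8 as a proton. It reasoned that both hydrogens must be in transit at once. It argued that the medium would offer no polarization help for that. The forecaster inferred a figure for the barrier from this picture. The forecaster judged the step to be close to thermoneutral. It concluded that the transition state should be central. The hydride was expected to stand roughly midway between C4 and C1. The forecaster thought that the difluoromethyl group should make the hydroxyl proton more acidic. It expected the proton to be somewhat further along since the acidic hydroxyl should give it up easily. The forecaster guessed a length for each forming bond, H4-C1 and H9-N8.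

Unless the sentence names something else, read every energy as electronic energy at ωB97M-V/def2-TZVP on geometries from B3LYP-D3(BJ)/def2-SVP in the gas phase and every barrier as measured from the separated molecules. How high is the climb? The calculation first offers a 20.8 kcal/mol barrier above the separated molecules, in electronic energy at B3LYP-D3(BJ)/def2-SVP in the gas phase. Next comes a 33.5 kcal/mol barrier above the separated molecules, in electronic energy at ωB97M-V/def2-TZVP//B3LYP-D3(BJ)/def2-SVP in the gas phase. The blind forecast of 37.0 kcal/mol for the barrier in electronic energy above the separated molecules at ωB97M-V/def2-TZVP//B3LYP-D3(BJ)/def2-SVP in the gas phase turned out 3.5 kcal/mol too high.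

The next question is what each partner pays to reach the saddle point. The electronic distortion energy of partner A at B3LYP-D3(BJ)/def2-SVP in the gas phase, 74.1 kcal/mol, is larger than that of partner B, 12.0 kcal/mol. Between the distorted partners the calculation has an electronic interaction energy of -65.3 kcal/mol between the two distorted partners at the transition state at B3LYP-D3(BJ)/def2-SVP in the gas phase. On the frontier orbitals, the gap from the HOMO of partner B to the LUMO of partner A at B3LYP-D3(BJ)/def2-SVP, 7.9 eV, is larger than the gap from the HOMO of partner A to the LUMO of partner B at B3LYP-D3(BJ)/def2-SVP, 6.6 eV.

Now the geometry of the saddle point, beginning with the bond that reaches the imine carbon. The optimised structure has H4-C1 at 1.50 Å at the transition state. The forecast of 1.38 Å for H4-C1 turned out 0.12 Å too short. The bond that reaches the imine nitrogen comes next, with H9-N8 at 1.12 Å. The forecast of 1.22 Å for H9-N8 turned out 0.10 Å too long, which counts as a hit. The two bonds that break begin the path with H4-C4 at 1.11 Å at the reactant end of the path and O9-H9 at 0.98 Å. At the saddle point the same two bonds show H4-C4 at 1.26 Å at the transition state and O9-H9 at 1.45 Å. The path closes with H4-C1 at 1.10 Å at the product end of the path and H9-N8 at 1.01 Å.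

Now the look of the transition state. By bond order is meant the Wiberg bond order in the IAO basis, by charge the IAO charge, at B3LYP-D3(BJ)/def2-SVP. For the forming pair, the bond order of H9-N8 at the transition state, 0.65, is larger than that of H4-C1, 0.33. For the breaking pair, the bond order of O9-H9 at the transition state, 0.24, is smaller than that of H4-C4, 0.57. The two bonds between heavy atoms stand with C4-O9 with a bond order of 1.33 at the transition state and C1-N8 with a bond order of 1.29. H4-C1 has covered 35% of the way to its product bond order, and H9-N8 has covered 72% of the way to its product bond order. On the breaking side, H4-C4 has covered 38% of the way to its product bond order, and O9-H9 has covered 72% of the way to its product bond order. The path runs in one stage, and along the path H9-N8 and O9-H9 change together. On average the four forming and breaking bonds stand at 54% of their change in bond order at the transition state. The blind forecast that the transition state would be central holds: this is a central transition state.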